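What has to be made and broken to get from the left side to the right side of `Fc1ccccc1[C:7]#[N+:8][S-:6].c1csc([CH:1]=[CH2:4])n1>>Fc1ccccc1[C:7]1=[N:8][S:6][C@H:1](c2nccs2)[CH2:4]1`?

As drawn, from left to right, this step is a 1,3-dipolar cycloaddition of a nitrile sulfide to an alkene.

Two bonds have to form, C7-C4 and S6-C1. None breaks outright. C4-C1 drops to a single bond, and C7-N8, drawn as a triple bond on the left, is drawn as a double bond on the right.

Now look at each molecule. The nitrile sulfide is the chain of C7, N8 and S6. C7 carries a benzene ring, and that ring has a fluorine on the carbon next to the point of attachment. As drawn, N8 bears a formal positive charge and S6 a formal negative charge. S6 has no other neighbour, and C7 has N8 and the benzene ring, so the two ends of the chain are C7 and S6.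

The other molecule is a thiazole, a five-membered ring with one sulfur and one nitrogen, with a vinyl group on the ring carbon between those two atoms. C1 is the alkene carbon that carries the thiazole ring and one hydrogen. C4 is the methylene end, with two hydrogens and nothing else beyond C1.

The pairing as drawn joins C7 to the methylene end C4, and S6 to C1, the carbon that carries the thiazole ring.

The product holds a new five-membered ring of C7, N8, S6, C1 and C4, and no formal charges. In it, C7 bears the fluorinated benzene ring, S6 has N8 and C1 as neighbours, and C1 is a stereocentre bearing the thiazole ring and one hydrogen, in the one configuration drawn.

B3LYP-D3(BJ)/def2-SVP for energies, geometries and harmonic frequencies alike, ideal gases at 298.15 K and 1 atm each; in this class two molecules meet at the saddle point, and barriers count from the separated molecules.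

The Gibbs free energy of activation is the electronic barrier plus the changes in zero-point energy and thermal enthalpy, plus the entropy term, which is minus the temperature times the change in entropy.

A correction of +13.2 kcal/mol leads from 2.5 kcal/mol in electronic energy to 15.7 kcal/mol in free energy.

Two molecules become one unit at the saddle point, so free motion turns into vibration: the entropy term alone comes to +12.7 kcal/mol.

Four in five of 491 counted reactions of the class show a correction from +12.2 kcal/mol to +14.8 kcal/mol, median +13.3 kcal/mol; here it lies inside that range.

What to try on a further reaction of the class: add 13.3 kcal/mol, allow a margin of 1.5 kcal/mol; at least four cases in five stayed inside that.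

This reaction's own sum, 15.8 kcal/mol, misses the computed 15.7 kcal/mol by 0.1 kcal/mol: inside the margin.

How often such an estimate holds was counted on some computed cases of the class; for further cases it may hold less often.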